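Reaction as drawn, for later reference: `C[C:8](=O)[O:1]/[C:5](C)=[CH:4]\[C:9](c1ccccn1)=[O:2]>>C[C:8](=O)[O:2]/[C:9](c1ccccn1)=[CH:4]\[C:5](C)=[O:1]`. Start at C8: it carries a methyl group and a carbonyl oxygen, and it is bonded to O1, which links it to C5. C5 carries the other methyl group and is double-bonded to C4, a carbon with one hydrogen. Next to C4 stands C9, a ketone carbon with O2 as its carbonyl oxygen. C9 also carries a pyridine ring, attached through the ring carbon next to the ring nitrogen. So the reactant is an enol acetate of a diketone: O1 is the ester oxygen on the enol carbon C5, and O2 is the free ketone oxygen at the other end of the three-carbon chain.

What happens: the acetyl group moves from one oxygen to the other, as O2-C8 forms and O1-C8 breaks. The chain changes its drawn bonds in the same step: C9-C4 rises to a double bond, C5-O1 rises to a double bond, O2-C9 drops to a single bond, and C4-C5 drops to a single bond. New in the product: C9, beside the pyridine ring, now bears the acetoxy group through O2, and C5 is now a methyl ketone carbon with O1 as its carbonyl oxygen.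

This reaction's class has a card (a summary in numbers, counted over reactions of one class), which rests on 31 reactions of our own computing; each is, as drawn, a 1,5-shift of an acyl group between the two oxygens of an enol ester of a 1,3-dicarbonyl compound; all of them start from an enol ester formed at the acetyl group of a 1,3-diketone or the formyl group of a 3-oxoaldehyde with an aryl or hetaryl group on the ketone carbon or on the shifting acyl carbon; in all they have 13 to 16 non-hydrogen atoms. Energies are electronic energies at ωB97M-V/def2-TZVP//B3LYP-D3(BJ)/def2-SVP in the gas phase; a barrier counts from the minimum at the reactant end of the path. Eight of ten barriers of the card lie between 11.5 kcal/mol and 16.0 kcal/mol; the median is 14.0 kcal/mol. Tried on its own members, each left out in turn, the median of the others misses the calculated barrier by 1.4 kcal/mol on the mean; 55% of these estimates lie within two kcal/mol. The card's estimate for this reaction, made without it, comes to 13.9 kcal/mol. This reaction's barrier from the calculation itself is 14.9 kcal/mol. Held against the range that eight in ten of the card's barriers fill, this barrier lies inside it. The estimate is 1.0 kcal/mol too low; this miss is smaller than the card's mean error, 1.4 kcal/mol. At the saddle point, O2-C8 measures 1.67 Å to 1.75 Å in eight of ten of the card's reactions, 1.73 Å by the card's estimate and 1.74 Å in the calculation; O1-C8 measures 1.68 Å to 1.76 Å in eight of ten of the card's reactions, 1.73 Å by the card's estimate and 1.75 Å in the calculation.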